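How high is the barrier in `O=[C:1]=[CH:6]F.C[Si](C)(C)CC[CH:8]=[O:9]>>C[Si](C)(C)CC[C@@H:8]1[C@H:6](F)[C:1](=O)[O:9]1`, and what does its transition state look like?

On seeing the two structures the forecaster thought of a ketene adding across the carbonyl group of an aldehyde to give a four-membered lactone ring. Follow it on your drawing with the atom labels beside you. Two bonds form, C6-C8 and C1-O9, and C6-C1 and C8-O9 each drop to a single bond. Fluorine stands on C6, and the silicon stands at the end of a two-carbon chain attached to C8.

The forecaster pictured O9 as the nucleophilic end of the aldehyde. It reasoned that O9 would attack the electrophilic central carbon C1. It expected C1-O9 to be well developed at the transition state and C6-C8 to be still long. The fluorine on C6 should make C1 more electrophilic. It should also stabilise the partial negative charge at C6 and should lower the barrier somewhat. The forecaster judged the alkyl chain with its remote silyl group to be electronically innocent. Two other things would push the opposite way. The aldehyde would be a weak nucleophile, and closing a four-membered ring would carry a price. The forecaster reasoned from these two costs to its number for the barrier. It concluded that the transition state would be early because the second bond would still be far from formed and the geometry would keep much of the reactants' character.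

Keep those expectations beside you as we turn to the calculation, and take your question in two parts: the geometry, then the height. To begin with the names, partner A is `O=[C:1]=[CH:6]F`, which bears C1 and C6, and partner B is `C[Si](C)(C)CC[CH:8]=[O:9]`, which bears C8 and O9. Between these molecules and the product, the path runs in one stage, through a saddle point with a single imaginary frequency of 363i cm-1.

Look at the forming bonds one at a time. The saddle point shows C6-C8 measuring 2.41 Å at the transition state. The forecast of 2.30 Å for C6-C8 came out 0.11 Å too short, which counts as a hit. The other forming bond comes in with C1-O9 measuring 1.81 Å. The forecast of 1.70 Å for C1-O9 came out 0.11 Å too short, which counts as a hit. For comparison, the finished ring has C6-C8 measuring 1.54 Å at the product end of the path and C1-O9 measuring 1.37 Å.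

Lengths are one way to follow a bond, and electron sharing is a second way. Bond orders are Wiberg bond orders in the IAO basis, at B3LYP-D3(BJ)/def2-SVP. The computed structure of the saddle point has C6-C8 with a bond order of 0.23 at the transition state and C1-O9 with a bond order of 0.40. The other two changing bonds stand at C6-C1 with a bond order of 1.39 and C8-O9 with a bond order of 1.46. Bond by bond, C6-C8 has covered 23% of the way to its product bond order, and C1-O9 has covered 37% of the way to its product bond order. On average the two forming bonds stand at 30% of their change in bond order. As to the look of this saddle point, the blind forecast that the transition state would be early holds: the transition state is early.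

That leaves the second part of your question, the energy. Unless something else is named, an energy here is an electronic energy at ωB97M-V/def2-TZVP on geometries from B3LYP-D3(BJ)/def2-SVP in the gas phase, and a barrier is counted from the separated molecules. Take the whole step before the height of the climb: the calculation arrives at a -46.7 kcal/mol reaction energy in electronic energy between the separate, relaxed molecules of the two sides at ωB97M-V/def2-TZVP//B3LYP-D3(BJ)/def2-SVP in the gas phase.

It helps to look at the orbitals of the two partners next. The gap from the HOMO of partner A to the LUMO of partner B at B3LYP-D3(BJ)/def2-SVP, 6.0 eV, is larger than the gap from the HOMO of partner B to the LUMO of partner A at B3LYP-D3(BJ)/def2-SVP, 4.5 eV.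

Then build the climb from its parts, which are the price of bringing each partner to its transition-state shape and the interaction between the two once they have that shape. The electronic distortion energy of partner B at B3LYP-D3(BJ)/def2-SVP in the gas phase, 5.4 kcal/mol, is smaller than that of partner A, 16.4 kcal/mol. Against that stands an electronic interaction energy of -13.3 kcal/mol between the two distorted partners at the transition state at B3LYP-D3(BJ)/def2-SVP in the gas phase. The 16.4 kcal/mol of electronic energy to distort partner A, the 5.4 kcal/mol of electronic energy to distort partner B and the electronic interaction energy of -13.3 kcal/mol between them add up to the barrier of 8.5 kcal/mol in electronic energy above the separated molecules at B3LYP-D3(BJ)/def2-SVP in the gas phase.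

Now test what a surrounding medium does to this figure. Going from the gas phase to the SMD (solvation model based on density) continuum model of acetonitrile at B3LYP-D3(BJ)/def2-SVP, in electronic energy, moves the barrier, counted from the separated molecules, by 0.7 kcal/mol, which counts as about the same. Going from the gas phase to the SMD (solvation model based on density) continuum model of toluene at B3LYP-D3(BJ)/def2-SVP, in electronic energy, moves the barrier, counted from the separated molecules, by 0.3 kcal/mol, which counts as about the same.

Now for the height you asked about, on the same geometries with several functionals. The barrier in electronic energy above the separated molecules in the gas phase, always with the saddle point and the minima on both sides as optimised at B3LYP-D3(BJ)/def2-SVP, comes to 8.5 kcal/mol at B3LYP-D3(BJ)/def2-SVP, 12.6 kcal/mol at M06-2X/def2-TZVP, 12.1 kcal/mol at ωB97X-D/def2-SVP, 13.3 kcal/mol at ωB97X-D/def2-TZVP and 11.5 kcal/mol at ωB97M-V/def2-TZVP. The blind forecast of 28.0 kcal/mol for the barrier in electronic energy above the separated molecules at ωB97M-V/def2-TZVP//B3LYP-D3(BJ)/def2-SVP in the gas phase came out 16.5 kcal/mol too high.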